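In `C[C:5](C)=[NH:1].C=C[CH:6]([CH:8]=O)[NH2:2]>>[H]/[N:2]=[CH:6]/C=C.C[C:5](C)([NH2:1])[CH:8]=O`, the bonds to be made are C5-C8 and N1-H2, and the bonds to be broken are C8-C6 and H2-N2. A class means here the same pattern of bonds that form, break or change their order, between the same elements; its members are steps of two public data sets, computed anew.

Two neutral molecules go in and two neutral molecules come out, and none of the four as drawn contains a ring. The first molecule is the imine of acetone: C5 carries two methyl groups and a double bond to N1, and N1 carries a single hydrogen. The second molecule is an amino aldehyde with a vinyl group. Its C6 carries four different substituents: a hydrogen, the vinyl group, the amino nitrogen N2 and the aldehyde carbon C8. N2 carries two hydrogens, and H2 is one of them. C8 carries a hydrogen and a double bond to oxygen. That carbon-oxygen double bond stays as drawn, and so do the vinyl group and both methyl groups.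

At the saddle point, the reacting atoms C5, N1, H2, N2, C6 and C8 form a ring of six atoms. Two bonds among them change order and stay intact: C6-N2 rises to a double bond, and C5-N1 drops to a single bond.

The products are two new molecules. One is an imine in which N2 bears one hydrogen, and C6 bears one hydrogen and the vinyl group. The other is an amino aldehyde in which C5 now has four single bonds, to two methyl groups, to the amino nitrogen N1 with its two hydrogens, and to the aldehyde carbon C8.

On geometries from B3LYP-D3(BJ)/def2-SVP throughout: electronic energies in the gas phase, with barriers from the separated molecules. -9.4 kcal/mol: by so much this step's barrier moves from B3LYP/def2-SVP, 55.3 kcal/mol, to B3LYP-D3(BJ)/def2-SVP, 45.9 kcal/mol. The class's own record, 88 steps computed alike: a median move of -7.2 kcal/mol, eight of ten from -8.4 kcal/mol to -5.7 kcal/mol: this step lies under the lower end of that span. What to allow for on a next step of this class computed alike: 1.5 kcal/mol around the barrier at B3LYP/def2-SVP with the class's median added, as in eight of ten or more of these steps. For this step the sum is 48.1 kcal/mol and the barrier at B3LYP-D3(BJ)/def2-SVP 45.9 kcal/mol: 2.2 kcal/mol apart, outside the allowance; with nothing added the two barriers lie 9.4 kcal/mol apart; this step is one of the 88 steps counted.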